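The bonds to be made in `CC(=O)[C:1]#[N+:4][O-:6].C1CC([CH:5]=[CH2:2])C1>>CC(=O)[C:1]1=[N:4][O:6][C@H:5](C2CCC2)[CH2:2]1` are C1-C2 and O6-C5; neither reactant loses a bond outright, and what is given up lies in the multiple bonds of the two molecules. The reactants are the nitrile oxide `CC(=O)C#[N+][O-]` and the alkene `C=CC1CCC1`, and the product is `CC(=O)C1=NO[C@H](C2CCC2)C1`. The step drawn here, read from left to right, is a 1,3-dipolar cycloaddition of a nitrile oxide to an alkene.

The nitrile oxide brings a chain of three reacting atoms. C1 is joined to N4 by a triple bond, and N4 is joined to O6 by a single bond. N4 carries a formal positive charge and O6 a formal negative one. C1 bears no hydrogen. Its one substituent is an acetyl group, so a ketone carbonyl stands directly on this reacting carbon.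

The alkene brings two reacting atoms, C2 and C5, joined by a double bond. C2 is a terminal methylene, with two hydrogens and no other substituent. C5 bears one hydrogen and a cyclobutyl group, attached through one carbon of that four-membered ring. The ring's own bonds stay as drawn on both sides of the arrow.

The labels fix which end meets which. The carbon C1 of the nitrile oxide bonds to the methylene end C2, and the oxygen O6 bonds to the substituted end C5. C1-N4 drops to a double bond, and C2-C5 drops to a single bond. N4-O6 is drawn as a single bond on both sides, while the formal charges on N4 and O6 are gone from the drawn product.

The product holds a five-membered ring, closed through C1, N4, O6, C5 and C2. In that ring C1 still bears the acetyl group and C2 is a methylene standing between C1 and C5. C5 now carries O6, C2, a hydrogen and the cyclobutyl group, four different substituents, so it is a stereocentre, drawn here in one configuration. The acetyl and cyclobutyl groups thus sit on ring carbons separated by C2. At the saddle point the reacting atoms form a ring of five atoms.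

Counted from the complex of the two partners, the energies are electronic, at B3LYP-D3(BJ)/def2-SVP in the gas phase; how far a bond has come is measured by the share made of its change in Wiberg bond order from end to end of the path. 10.3 kcal/mol up to the saddle point, -43.4 kcal/mol from end to end of the path. At the saddle point C1-C2 measures 2.21 Å (bond order 0.26) and O6-C5 measures 2.66 Å (bond order 0.14). 21%: so far, on the mean, the two forming bonds have come at the saddle point; over 1,461 steps of the class, computed alike, the median is 26%, and the middle eight tenths run from 21% to 31%: this step lies at the lower edge of that span, within a point of its end. Up to a reaction energy of -34.6 kcal/mol, their median, these steps make up the more downhill half, with saddle points at a median of 24%; the other half at 29%: in this class the bonds have come less far at the saddle points of the more downhill steps; this step is of the more downhill half. Its class beside two others computed alike, in the order of their median reaction energies; each gives that median and the median of how far the bonds have come at the saddle points: this step's own class, 1,461 steps: -34.6 kcal/mol, 26%; 434 steps of the kind a 1,3-dipolar cycloaddition of an azide to an alkene: -21.0 kcal/mol, 35%; 71 steps of the kind a 1,3-dipolar cycloaddition of nitrous oxide to an alkene: +0.9 kcal/mol, 42%. In this step's class the bonds have come within 5 points of the class's median in eight of ten or more of the steps: so much to allow for on a next step of the class; less far the more downhill that next step is. For steps of this kind the more reliable ωB97M-V/def2-TZVP puts the reaction energy about 10 kcal/mol lower than B3LYP-D3(BJ)/def2-SVP does, which would make it about -53 kcal/mol for this step. At ωB97M-V/def2-TZVP the median reaction energy for this step's class would be about -45 kcal/mol in place of -34.6 kcal/mol. At ωB97M-V/def2-TZVP the median reaction energy for the 1,3-dipolar cycloaddition of nitrous oxide to an alkene would be about -5 kcal/mol in place of +0.9 kcal/mol, so over half of the steps counted for it are downhill, not uphill.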